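Start with what sits on and next to the reacting atoms, and read it straight from the drawing: `C/[CH:1]=[CH:3]/[CH:4]=[CH2:8].C=C[CH:5]=[O:9]>>C=C[C@H:5]1[CH2:8][CH:4]=[CH:3][C@H:1](C)[O:9]1`. The step drawn here, read from left to right, is a hetero-Diels-Alder reaction of a diene with a heterodienophile.

What is the diene? You are looking at a pentadiene, a chain of the four carbons C1, C3, C4 and C8, with the double bonds C3-C1 and C8-C4 joined by the single bond C4-C3. What do the two ends of that chain carry? C1 bears a methyl group and one hydrogen, while C8 is a plain methylene end with two hydrogens.

And the heterodienophile? It is acrolein, and its reacting bond is the carbon-oxygen double bond C5-O9. C5 is the aldehyde carbon: it bears one hydrogen and a vinyl group, and O9 bears nothing else. The double bond of that vinyl group stands outside the bonds that change, and you will find it intact in the product, still attached to C5.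

Which bonds change? Two bonds form. The new bond C8-C5 joins the methylene end of the diene to the aldehyde carbon, and the new bond C1-O9 joins the methyl-bearing end to the oxygen. Within the diene, C8-C4 drops to a single bond, C3-C1 drops to a single bond, and C4-C3 rises to a double bond. C5-O9 drops to a single bond. At the saddle point the reacting atoms form a ring of six atoms, and its shape is exo.

What do you have in the end? A dihydropyran, a six-membered ring holding one oxygen, closed by the two new bonds. C5 now bears the vinyl group and one hydrogen, C1 the methyl group and one hydrogen, and each is a stereocentre as drawn.

Both barriers are electronic energies in the gas phase, counted from the separated molecules, on geometries from B3LYP-D3(BJ)/def2-SVP. +4.6 kcal/mol: by so much this step's barrier moves from B3LYP-D3(BJ)/def2-SVP, 20.5 kcal/mol, to ωB97M-V/def2-TZVP, 25.1 kcal/mol. The 638 steps of its class computed alike show +5.2 kcal/mol in the median for that change, eight of ten between +1.3 kcal/mol and +9.4 kcal/mol: this step lies inside that span. In eight of ten or more of these steps the class's median, added to the barrier at B3LYP-D3(BJ)/def2-SVP, gave the barrier at ωB97M-V/def2-TZVP to within 4.2 kcal/mol: on a next step of the class computed alike allow for that much. Held against this step: the sum, 25.7 kcal/mol, lies 0.6 kcal/mol from the barrier at ωB97M-V/def2-TZVP, 25.1 kcal/mol: inside the allowance.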